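Two bonds have to break, and their atoms carry labels in the reaction as drawn: `c1cc([C:2]2=[CH:5][C:10](=[O:4])[C:9](=[O:7])[O:1]2)ccn1>>c1cc([C:2]([CH:5]=[C:10]=[O:4])=[O:1])ccn1.[C-:9]#[O+:7]`.

The step drawn here, read from left to right, is a loss of carbon monoxide from a furan-2,3-dione to an alpha-oxoketene.

The bonds that break are O1-C9 and C9-C10, and both end at C9. The reactant holds a five-membered ring of one oxygen and four carbons. In that ring, O1 is bonded to C2 and C9, C2 has a double bond to C5, and C5 is bonded to C10. C9 and C10 are neighbouring carbonyl carbons, with O7 on C9 and O4 on C10. Beyond the ring, C2 carries a pyridine ring, attached through the carbon opposite the pyridine nitrogen, and C5 carries one hydrogen.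

The product side has two molecules. One is the open-chain alpha-oxoketene, in which no atoms that were apart in the reactant have become bonded. There, O1-C2 rises to a double bond, which makes C2 a ketone carbon. C5-C2 drops to a single bond, and C10-C5 rises to a double bond, which leaves C10 with double bonds to both C5 and O4. The other molecule is carbon monoxide, built from C9 and O7 and drawn with a triple bond, a formal negative charge on C9 and a formal positive charge on O7.

A reaction energy is the difference between the separate, relaxed molecules of the two sides; the geometries come from B3LYP-D3(BJ)/def2-SVP and stay the same at both levels; all energies are electronic energies in the gas phase.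

From B3LYP-D3(BJ)/def2-SVP to B3LYP-D3(BJ)/def2-TZVP this step's reaction energy goes from 21.4 kcal/mol to 14.8 kcal/mol, a shift of -6.6 kcal/mol.

For this class (350 counted steps), the median shift is -6.6 kcal/mol and eight of ten fall between -7.7 kcal/mol and -6.1 kcal/mol; among those counted, this step lies inside that span.

Given a further step of the class, its reaction energy at B3LYP-D3(BJ)/def2-SVP less 6.6 kcal/mol stands for the one at B3LYP-D3(BJ)/def2-TZVP, allowing 1.1 kcal/mol, that span's farthest reach from its median; it is the shift's spread that the margin measures: how near either level comes to the true value is another matter.

Worked on this step, 21.4 kcal/mol less 6.6 kcal/mol makes 14.8 kcal/mol: the value at B3LYP-D3(BJ)/def2-TZVP, to the tenth.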